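Take the drawing, and read off the groups that sit on the reacting atoms: `C[N-:6][N+:5]#[C:1]C(F)(F)F.C/[CH:4]=[CH:2]/CO>>C[N:6]1[N:5]=[C:1](C(F)(F)F)[C@H:4](C)[C@H:2]1CO`. As drawn, from left to right, this step is a 1,3-dipolar cycloaddition of a nitrile imine to an alkene.

What stands on the left? You have two molecules. The nitrile imine is an open chain of C1, N5 and N6, with C1 triple-bonded to N5. C1 carries a trifluoromethyl group and N6 a methyl group; N5 bears the formal positive charge and N6 the formal negative one. And its partner? That is an alkene with a trans double bond between C4 and C2. C4 carries a methyl group and one hydrogen, C2 a hydroxymethyl group and one hydrogen. What stands on the right? You see one neutral molecule, built on a five-membered ring of N6, N5, C1, C4 and C2, with no formal charges. Which bonds are new? C1-C4 forms, and N6-C2 forms. Which are gone? None breaks outright: C1-N5 drops to a double bond, and C4-C2 drops to a single bond. What else can you read off the product? C4 and C2 are neighbouring stereocentres of the ring, each drawn with a defined configuration.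

The comparison is of electronic energies in the gas phase; both levels are run on one set of geometries, from B3LYP-D3(BJ)/def2-SVP; each reaction energy is taken between the separate, relaxed molecules of the two sides. The reaction energy of this step is -73.9 kcal/mol at B3LYP-D3(BJ)/def2-SVP, -77.9 kcal/mol at ωB97M-V/def2-TZVP; that is a shift of -4.0 kcal/mol. Among the 323 steps counted for this class, the median shift is -5.1 kcal/mol and eight of ten fall between -6.4 kcal/mol and -2.9 kcal/mol; this step is among those counted and lies inside that span. For a further step of this class, its reaction energy at B3LYP-D3(BJ)/def2-SVP less 5.1 kcal/mol stands for the one at ωB97M-V/def2-TZVP; 2.2 kcal/mol is the margin, as far as that span reaches from the median; it is the shift's spread that the margin measures: how near either level comes to the true value is another matter. For this step the rule yields -73.9 kcal/mol less 5.1 kcal/mol, that is -79.0 kcal/mol, against -77.9 kcal/mol at ωB97M-V/def2-TZVP, 1.1 kcal/mol away, inside the margin.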